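In `FC(F)(F)C[C:3](CC(F)(F)F)=[O+:9][O-:7]`, C3 carries two methylene groups, each capped by a trifluoromethyl group, and is joined by a double bond to O9. O9 bears the formal positive charge and is joined to O7, which bears the formal negative charge. In `C1CC1C[OH:8]`, O8 carries H8 and a methylene group. That methylene group stands on a ring of three carbon atoms.

As drawn, the step is `FC(F)(F)C[C:3](CC(F)(F)F)=[O+:9][O-:7].C1CC1C[OH:8]>>FC(F)(F)C[C:3](CC(F)(F)F)([O:9][OH:7])[O:8]CC1CC1`. The step drawn here, read from left to right, is an addition of the O-H bond of a single water or alcohol molecule across a carbonyl oxide, computed in the gas phase.

Two bonds form: C3-O8 and O7-H8. O8-H8 breaks, and H8 passes from O8 to O7. C3-O9 drops to a single bond. On the right of the arrow, C3 carries four single bonds, to its two methylene groups, to O9 and to O8. O7 now ends the chain on O9 and carries the former H8. The ring of three carbon atoms and both trifluoromethyl groups appear unchanged on the two sides of the arrow.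

By bond order is meant the Wiberg bond order in the IAO basis, by charge the IAO charge. Unless something else is named, barriers are counted from the complex of the two partners and given in electronic energy, in the gas phase, at B3LYP-D3(BJ)/def2-SVP.

The atoms to look at are C3, O8, O7 and H8. In the calculation, 5% of the way along the stretch of the path in which the bonds change, the electronic energy at B3LYP-D3(BJ)/def2-SVP in the gas phase lies 5.8 kcal/mol above the complex of the two partners; C3-O8 measures 2.26 Å (bond order 0.15), O7-H8 measures 1.81 Å (0.11), O8-H8 measures 0.99 Å (0.76).

Where does the transition state lie? The transition state lies at 37% of the stretch of the path in which the bonds change. The computed climb to it comes out as a barrier of 8.1 kcal/mol at B3LYP-D3(BJ)/def2-SVP in the gas phase, in electronic energy, above the complex of the two partners. Beside it stands a barrier of 7.7 kcal/mol at ωB97M-V/def2-TZVP//B3LYP-D3(BJ)/def2-SVP in the gas phase, in electronic energy, above the complex of the two partners.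

How far have the bonds come at that saddle point? Judged by how far the bond changes have come at the transition state, 27% on average (under 40% early, over 60% late), the transition state is early; the per cent of the stretch says where it lies on the way, which is another measure.

How do C3-O8 and O7-H8 each stand against O8-H8 at the transition state? At the transition state, C3-O8 is further along than O8-H8; at the transition state, O7-H8 and O8-H8 are about equally far along.

Do O7-H8 and O8-H8 change together or one after the other? Along the path O7-H8 and O8-H8 change together. O7-H8 reaches half of its change at 47% of the stretch of the path in which the bonds change, and O8-H8 reaches half of its change at 48% of that stretch. Along the path the bonds change in one stage.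

The atoms to look at are again C3, O8, O7 and H8. 74% of the way along the stretch of the path in which the bonds change, the electronic energy at B3LYP-D3(BJ)/def2-SVP in the gas phase lies 13.5 kcal/mol below the complex of the two partners; C3-O8 measures 1.64 Å (bond order 0.80), O7-H8 measures 1.00 Å (0.74), O8-H8 measures 1.64 Å (0.13). At 74% of that stretch the path is not yet at its end: the energy there lies 18.2 kcal/mol above the minimum at the product end of the path. The step has a reaction energy of -31.7 kcal/mol at B3LYP-D3(BJ)/def2-SVP in the gas phase, in electronic energy, between the minima at the two ends of the path.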